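Notes to self on the methyl shift in `CONC(C)=C=O`. What the forecaster could see: the two drawn structures, the list of bonds that change, and the level and medium asked for. What it could not see: any energy, length or bond order from the calculation.

Structures as drawn, `C[C:1](=[C:8]=O)[NH:6][O:7][CH3:3]>>C/[C:1](=[C:8](\[O-])[CH3:3])[NH+:6]=[O:7]`. The methyl carbon C3 hangs on O7, O7 on N6, N6 on C1, and C1 is double-bonded to the ketene carbon C8. C3-O7 breaks and C3-C8 forms. In the product `[CH3:3]/[C:8]([O-])=[C:1](/C)[NH+:6]=[O:7]` the ketene oxygen is drawn as an oxide, N6 carries a formal positive charge, and N6-O7 rises to a double bond. The reacting atoms form a ring of five at the saddle point.

The forecast, shortened. The forecaster reasoned that a methyl group has no lone pair and no pi system to support a bridged arrangement. It reasoned that the migrating carbon would therefore have to pass through an awkward geometry, shared between O7 and C8, so the climb should be costly. The forecaster assumed that the charge-separated product would lie above the neutral reactant, and it concluded that the transition state should look like the product side, which is to say late. For the geometry it expected the carbon-oxygen bond to be already stretched, and it expected the new carbon-carbon contact to be somewhat longer than that.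

Now the calculation, geometry to begin with. The breaking bond starts with C3-O7 at 1.42 Å at the reactant end of the path, and the optimised saddle point has C3-O7 at 2.02 Å at the transition state. The forecast of 1.98 Å for C3-O7 came out 0.04 Å too short, which counts as a hit. On the forming side the same structure has C3-C8 at 2.28 Å, on the way to C3-C8 at 1.51 Å at the product end of the path. For this second distance, the blind forecast of 2.15 Å for C3-C8 at the transition state came out 0.13 Å too short, which counts as a hit. The saddle point carries a single imaginary frequency of 618i cm-1, and of the stretching of the two forming and breaking bonds in the imaginary mode, C3-C8 makes up 55%.

How far along are the bonds? A convention is needed here: by bond order is meant the Wiberg bond order in the IAO basis, by charge the IAO charge, at B3LYP-D3(BJ)/def2-SVP. The migrating methyl shows a C3-O7 bond order of 0.46 at the transition state and a C3-C8 bond order of 0.32. Read as progress, C3-O7 has covered 53% of the way to its product bond order, while C3-C8 has covered 32% of the way to its product bond order. Over both, the two forming and breaking bonds have made 42% of their change in bond order on average. Where the saddle point sits on the path: the blind forecast that the transition state would be late does not hold: the transition state is central.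

The backbone has moved along with the methyl: the calculation finds an N6-O7 bond order of 1.21 at the transition state, an N6-C1 bond order of 1.20 and a C1-C8 bond order of 1.37. As for the overall course, the path runs in one stage.

Energies come at the end. Convention for these notes: unless something else is named, an energy here is an electronic energy at ωB97M-V/def2-TZVP on geometries from B3LYP-D3(BJ)/def2-SVP in the gas phase, and a barrier is counted from the minimum at the reactant end of the path. Between the two minima the computed path has a reaction energy of -29.1 kcal/mol in electronic energy between the minima at the two ends of the path at ωB97M-V/def2-TZVP//B3LYP-D3(BJ)/def2-SVP in the gas phase. At this level, the forecaster's guess that the product would lie above the reactant does not hold. The climb to the saddle point is a barrier in electronic energy above the minimum at the reactant end of the path at ωB97M-V/def2-TZVP//B3LYP-D3(BJ)/def2-SVP in the gas phase that comes to 49.1 kcal/mol. Against that number, the blind forecast of 44.0 kcal/mol for the barrier in electronic energy above the minimum at the reactant end of the path at ωB97M-V/def2-TZVP//B3LYP-D3(BJ)/def2-SVP in the gas phase came out 5.1 kcal/mol too low.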